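How high is the barrier for this oxygen transfer, and how far does that figure differ from one setting of the calculation to the next?

Let us begin with the drawing and read it slowly: `O=C1C=C(Cl)C(=O)[CH:8]=[CH:6]1.C[C:7](=[O:4])[O:3][OH:1]>>O=C1C=C(Cl)C(=O)[C@H:8]2[C@@H:6]1[O:1]2.C[C:7]([OH:4])=[O:3]`. On the left stands a six-membered ring with two ring carbonyl groups and two carbon-carbon double bonds. One of those double bonds carries a chlorine on one of its carbons. The other double bond is C6-C8, and that is where the reaction happens. C6 and C8 each bear one hydrogen, and each is joined to a ring carbonyl carbon. The carbonyl carbon next to C8 is also joined to the chlorine-bearing carbon, while the carbonyl carbon next to C6 is joined to the ring carbon that bears hydrogen.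

The second partner is a peroxy acid. C7 carries the methyl group, a double bond to O4 and a single bond to O3. O3 is joined to O1, and O1 carries the hydrogen H1.

Now set the two sides of the arrow against each other. On the right, O1 is bonded to both C6 and C8, so C6-O1 and C8-O1 are new bonds to one and the same oxygen, and C6-C8 drops to a single bond. The product `O=C1C=C(Cl)C(=O)[C@@H:8]2[O:1][C@H:6]12` has a three-membered ring of two carbons and one oxygen fused to the six-membered ring. On the acid side, O1-O3 breaks, O1-H1 breaks and H1-O4 forms. What remains is acetic acid, `C[C:7](=[O:3])[OH:4]`, in which O4 carries the hydrogen. O3 is its carbonyl oxygen: O3-C7 rises to a double bond and C7-O4 drops to a single bond. O3 and O4 trade roles.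

What does it cost to reach the saddle point between these two sides?

Energies are electronic, at B3LYP-D3(BJ)/def2-SVP; the barrier is counted from the complex of the two partners; each number in a solvent rests on single points at the gas-phase geometries and is set against the gas phase; 0.5 kcal/mol or less counts as about the same. For this oxygen transfer the calculation finds a barrier of 27.1 kcal/mol in the gas phase. Acetonitrile lowers the barrier by 2.7 kcal/mol in the conductor-like model and lowers it by 2.6 kcal/mol in SMD. Toluene lowers the barrier by 1.4 kcal/mol in the conductor-like model and lowers it by 1.3 kcal/mol in SMD. In the conductor-like model the barrier comes out 1.3 kcal/mol lower in acetonitrile than in toluene. By charge is meant the IAO charge. The named atoms as drawn are C6 and C8 of the ring double bond and O1, H1, O3, O4 and C7 of the peroxy acid: C6-O1, C8-O1 and H1-O4 form, O1-H1 and O1-O3 break, O3-C7 rises to a double bond, and C6-C8 and C7-O4 each drop to a single bond. At the transition state the named atoms bear about as much charge, signs aside, as at the reactant end of the path. Of every 100 steps computed alike whose named atoms bear about as much charge, signs aside, at the transition state, acetonitrile in the conductor-like model lowers the barrier in 47, leaves it about the same in 35 and raises it in 18: this step is one of the 47 with the lower barrier; in SMD acetonitrile lowers this step's barrier.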